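At the saddle point of this step the reacting atoms form a ring of five atoms, and the reaction as drawn carries their labels: `CC(=O)[C:4]#[N+:1][O-:6].C[C:8]#[CH:3]>>CC(=O)[c:4]1[n:1][o:6][cH:3][c:8]1C`. As drawn, from left to right, this step is a 1,3-dipolar cycloaddition of a nitrile oxide to an alkyne.

The members of that ring come from two molecules. The nitrile oxide `CC(=O)[C:4]#[N+:1][O-:6]` supplies three of them, in the chain C4, N1, O6. In this chain C4 is joined to N1 by a triple bond, N1 carries a formal positive charge, and O6, bound to N1 by a single bond, carries a formal negative charge. The alkyne `[CH:3]#[C:8]C` supplies the other two, C8 and C3, which are joined by a triple bond. Each reacting atom has its own surroundings. C4 bears an acetyl group, attached through its carbonyl carbon. C8 bears a methyl group, and C3 bears one hydrogen. N1 and O6 carry no substituent. The carbonyl group and the methyl carbon have no labels of their own, and no bond to them appears among the bonds that change.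

Two bonds form between the partners. C4-C8 forms between the carbon of the nitrile oxide and the alkyne carbon that bears the methyl group. O6-C3 forms between the oxygen of the nitrile oxide and the alkyne carbon that bears the hydrogen. The product, `CC(=O)[c:4]1[n:1][o:6][cH:3][c:8]1C`, is a ring that runs C4, N1, O6, C3, C8 and back to C4. Every atom of both reactants stands in this product, nothing is expelled, and no bond between reacting atoms is lost. C4-N1 and C8-C3, triple bonds as drawn in the reactants, stand as ring bonds of the product, and N1-O6 is a ring bond there too. The formal charges on N1 and O6 are absent from the product as drawn. In that product the acetyl group on C4 and the methyl group on C8 stand on neighbouring ring atoms, at the two ends of the new bond C4-C8. The hydrogen on C3 stands on the ring carbon bonded to O6.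

Counted from the complex of the two partners, the energies are electronic, at B3LYP-D3(BJ)/def2-SVP in the gas phase; how far a bond has come is measured by the share made of its change in Wiberg bond order from end to end of the path. 15.0 kcal/mol up to the saddle point, -77.4 kcal/mol from end to end of the path. At the saddle point C4-C8 measures 2.26 Å (bond order 0.26) and O6-C3 measures 2.38 Å (bond order 0.19). There the two forming bonds have come 19% of their way on the mean; in its class, 118 steps computed alike, the median is 18% and eight of ten lie between 16% and 20%: this step lies at the upper edge of that span, within a point of its end. These steps split at their median reaction energy, -76.2 kcal/mol: the more downhill half has its saddle points at a median of 17%, the other half at 19%: in this class the bonds have come less far at the saddle points of the more downhill steps; this step is of the more downhill half. Beside two other classes computed alike, from the most downhill on, each with its median reaction energy and the median of how far the bonds have come at its saddle points: this step's own class, 118 steps: -76.2 kcal/mol, 18%; 299 steps of the kind a 1,3-dipolar cycloaddition of a sulfine (a thiocarbonyl oxide) to an alkene: -30.6 kcal/mol, 37%; 508 steps of the kind a [1,5]-sigmatropic hydrogen shift: -3.4 kcal/mol, 49%. Within 2 points of the median of this step's class: there lie eight of ten or more of its steps, and so much a next step of the class has to allow for; less far the more downhill that next step is. At the more reliable ωB97M-V/def2-TZVP the median reaction energy for the 1,3-dipolar cycloaddition of a sulfine to an alkene would be about -27 kcal/mol in place of -30.6 kcal/mol.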